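`o1[cH:2][cH:3][cH:9][cH:5]1.C/[CH:6]=[CH:8]/C#N`

Start with the ring. At the transition state the reacting atoms close a ring of six: C2, C3, C9, C5, C8, C6, and back to C2. The approach is endo.

Who brings what? The furan `o1[cH:2][cH:3][cH:9][cH:5]1` brings C2, C3, C9 and C5. The nitrile `C/[CH:6]=[CH:8]/C#N` brings C6 and C8. C6 carries the methyl group. C8 carries the cyano group.

Now the bonds. C2-C6 forms. C5-C8 forms. That makes two new bonds. C2-C3 drops to a single bond. C9-C5 drops to a single bond. C6-C8 drops to a single bond. C3-C9 rises to a double bond. The oxygen stays bonded to C2 and C5 and ends up as the bridge in `C[C@@H:6]1[C@@H:2]2O[C@@H:5]([CH:9]=[CH:3]2)[C@H:8]1C#N`.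

I commit to that map. Next I need an energy, and with it a convention. Here it is: barriers are counted from the separated molecules; unless something else is named they are given in electronic energy, in the gas phase, at B3LYP-D3(BJ)/def2-SVP. The saddle point and the minima on both sides were optimised at that same level. Every other level is a single point on those structures.

My questions are these. How high is the barrier at the geometry's own level? What does each of the other levels give for it? How does each of them shift the number?

The barriers go one level after another. For the geometry's own level I note an 18.4 kcal/mol barrier in electronic energy above the separated molecules at B3LYP-D3(BJ)/def2-SVP in the gas phase. Next comes a 17.8 kcal/mol barrier in electronic energy above the separated molecules at M06-2X/6-31G(d)//B3LYP-D3(BJ)/def2-SVP in the gas phase. Then there is a 20.1 kcal/mol barrier in electronic energy above the separated molecules at ωB97X-D/def2-SVP//B3LYP-D3(BJ)/def2-SVP in the gas phase. The remaining single point yields a 21.4 kcal/mol barrier in electronic energy above the separated molecules at ωB97M-V/def2-TZVP//B3LYP-D3(BJ)/def2-SVP in the gas phase.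

Now the other side of the step. What does forming the product return? The optimised structures give a reaction energy of -7.1 kcal/mol in electronic energy between the separate, relaxed molecules of the two sides at B3LYP-D3(BJ)/def2-SVP in the gas phase. The next level has a reaction energy of -13.9 kcal/mol in electronic energy between the separate, relaxed molecules of the two sides at M06-2X/6-31G(d)//B3LYP-D3(BJ)/def2-SVP in the gas phase. After it stands a reaction energy of -13.2 kcal/mol in electronic energy between the separate, relaxed molecules of the two sides at ωB97X-D/def2-SVP//B3LYP-D3(BJ)/def2-SVP in the gas phase. The list closes with a reaction energy of -12.4 kcal/mol in electronic energy between the separate, relaxed molecules of the two sides at ωB97M-V/def2-TZVP//B3LYP-D3(BJ)/def2-SVP in the gas phase.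

Only now the shifts of the barrier, in the same order of levels. In electronic energy in the gas phase, the change from B3LYP-D3(BJ)/def2-SVP to M06-2X/6-31G(d)//B3LYP-D3(BJ)/def2-SVP moves the barrier, counted from the separated molecules, by 0.6 kcal/mol, which counts as about the same. In electronic energy in the gas phase, the change from B3LYP-D3(BJ)/def2-SVP to ωB97X-D/def2-SVP//B3LYP-D3(BJ)/def2-SVP raises the barrier, counted from the separated molecules, by 1.7 kcal/mol. In electronic energy in the gas phase, the change from B3LYP-D3(BJ)/def2-SVP to ωB97M-V/def2-TZVP//B3LYP-D3(BJ)/def2-SVP raises the barrier, counted from the separated molecules, by 3.0 kcal/mol.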